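Which groups sit on or next to the reacting atoms? The step as drawn is `CC(=O)c1ccc([C-:7]([CH:2]=[CH2:5])[N+:8]#[C:1]C)cc1>>CC(=O)c1ccc([C:7]2=[CH:2][CH2:5][C:1](C)=[N:8]2)cc1`.

As drawn, from left to right, this step is a 1,5-electrocyclisation of a C-vinyl nitrile ylide.

What is the molecule on the left? It is a single open-chain species with two formal charges on neighbouring atoms: the negative charge on C7 and the positive charge on N8. C7 bears the vinyl group, made up of C2 and C5, and a benzene ring with an acetyl group para to C7. N8 is triply bonded to C1.

What sits at the two atoms that meet? C1 bears a methyl group. C5 is a methylene end, and its neighbour C2 bears one hydrogen.

What is the molecule on the right? It is again a single species, now with no formal charges. It contains a five-membered ring of four carbons and one nitrogen, in the order C7, C2, C5, C1, N8. The acetyl-bearing benzene ring stands on C7 of this ring, and the methyl group on C1.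

Which bond is new? C1-C5 forms, and this bond closes the ring.

Which bonds are gone, and which change? As drawn, no bond between two atoms breaks. C2-C5 drops to a single bond, and C7-C2 rises to a double bond. C1-N8, triple on the left, is a double bond on the right.

A single level serves throughout, B3LYP-D3(BJ)/def2-SVP in the gas phase, for geometries and harmonic frequencies too; in this class one molecule becomes another; both reaction energies are differences between the reactant and the product, each at its lowest located minimum, product side less reactant side; each species counts as an ideal gas at 1 atm, 298.15 K.

This step's reaction energy is -42.4 kcal/mol in electronic energy and -38.9 kcal/mol in free energy: a correction of +3.5 kcal/mol.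

The correction splits into +0.9 kcal/mol from zero-point energy and thermal enthalpy and +2.6 kcal/mol from the entropy term.

Across all classes, over 14,077 computed steps in which one molecule becomes another (none larger than 26 non-hydrogen atoms), the correction has a median of 0.0 kcal/mol, and four in five lie between -1.7 kcal/mol and +2.8 kcal/mol; for any such step of a class not counted here the electronic reaction energy stands as the estimate; margin 2.8 kcal/mol.

Narrowed to this class (99 counted steps) the median correction is +3.4 kcal/mol and four in five fall between +2.6 kcal/mol and +4.0 kcal/mol; this step's own correction lies inside that range.

To estimate the reaction energy in free energy of a further step of this class, add 3.4 kcal/mol to its electronic reaction energy and allow 0.8 kcal/mol, that range's farthest reach from its median; the two margins come from how far the corrections scatter; the error of the level itself is in neither.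

Worked on this step, the rule by the count of molecules keeps -42.4 kcal/mol; computed: -38.9 kcal/mol; 3.5 kcal/mol apart, outside the count's margin of 2.8 kcal/mol.

With the class known, -42.4 kcal/mol plus 3.4 kcal/mol comes to -39.0 kcal/mol, which leaves 0.1 kcal/mol to the computed -38.9 kcal/mol, inside the class's margin of 0.8 kcal/mol; here the class's rule comes nearer. On the same geometries the more reliable ωB97M-V/def2-TZVP gives this step an electronic reaction energy of -52.0 kcal/mol.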